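Here is the step we are taking apart today: `C/[C:8](=[N:2]\O)[CH2:4][C:1](=O)O>>C[C:8]([N:2](O)[C:1](=O)O)=[CH2:4]`. Sorted by what happens to the bonds, this step stands with steps that start from one molecule, from a public data set, recomputed at one level, in which likewise a carbon-nitrogen bond forms, a carbon-carbon bond breaks, a carbon-carbon single bond becomes a double bond and a carbon-nitrogen double bond becomes a single bond. The class takes in which changing bonds share an atom and leaves out all else in a structure; in size the members go up to 10 non-hydrogen atoms. C1-N2 has to be made and C4-C1 has to be broken: that is your list, one new bond and one lost bond. What are you looking at on the left? One molecule, an oxime, with a double bond between C8 and N2. N2 carries a hydroxyl group. C8 carries a methyl group and the methylene carbon C4, and C4 carries C1, the carbon of a carboxylic acid group. Which atoms take part? Trace the chain from N2 through C8 and C4 to C1, and you have all four; its two ends are the atoms that have to be joined. At the saddle point these four reacting atoms form a ring of four atoms. And what is new on the right? The product is a carbamic acid: C1 now stands on N2 through the new C1-N2 bond. C8-N2 drops to a single bond, and C4-C8 rises to a double bond. N2 now bears C1, C8 and its hydroxyl group, and C4 is a methylene end bound to C8 alone. In this class one molecule passes through the saddle point; its barriers here are measured from the minimum at the reactant end of the path, at B3LYP-D3(BJ)/def2-SVP, gas phase, on that level's own geometries and harmonic frequencies. The energy that vibrations keep at absolute zero, the zero-point energy, differs between starting point and saddle point: that difference is added to the electronic barrier. The electronic barrier of this step, 59.5 kcal/mol, becomes 56.9 kcal/mol with zero-point energy: the correction amounts to -2.6 kcal/mol. 281 steps counted for the class: a median correction of -2.1 kcal/mol, four in five between -3.2 kcal/mol and -1.4 kcal/mol; this step's correction lies inside that range. A margin of 1.1 kcal/mol around the electronic barrier less 2.1 kcal/mol took in at least four in five of these steps: keep it for a further step. Checked on this step itself: 57.4 kcal/mol from the rule, 56.9 kcal/mol from the calculation, a distance of 0.5 kcal/mol, inside the margin.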